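Read the ring of the starting material before anything else. In `FC(F)(F)[C:6]1=[C:4](c2ncco2)[C:10](=[O:8])[C:3](=[O:7])[O:9]1` five atoms close the ring: O9, C3, C10, C4 and C6. C3 carries the carbonyl oxygen O7 and sits between the ring oxygen O9 and C10, which carries the second carbonyl oxygen, O8. Next door to C10, C4 bears an oxazole ring. C6, joined to O9, bears the trifluoromethyl group, and a double bond links C4 and C6. So C3 has no substituent of its own: its three neighbours are O7, O9 and C10.

The step as drawn is `FC(F)(F)[C:6]1=[C:4](c2ncco2)[C:10](=[O:8])[C:3](=[O:7])[O:9]1>>[O+:7]#[C-:3].FC(F)(F)[C:6](=[O:9])[C:4](c1ncco1)=[C:10]=[O:8]`. As drawn, from left to right, this step is a loss of carbon monoxide from a furan-2,3-dione to an alpha-oxoketene. Two bonds break, O9-C3 and C3-C10, and C3 leaves with O7. In the open chain, O9-C6 rises to a double bond, C4-C6 drops to a single bond and C10-C4 rises to a double bond, while in the carbon monoxide C3-O7 rises to a triple bond. The trifluoromethyl group stays on C6 and the oxazole ring stays on C4.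

The saddle point and the minima on both sides were optimised at B3LYP-D3(BJ)/def2-SVP in the gas phase, and every other level here is a single point on those geometries. For anyone planning this step, the open questions are plain. What does each of the other levels do to the barrier? How high is the barrier at each level? And what does it cost to reach the separate products?

What follows is electronic energy at B3LYP-D3(BJ)/def2-SVP in the gas phase wherever nothing else is named, with each barrier counted from the reactant at its lowest located minimum. Take the levels one at a time, starting with the one that changes only the basis set. Set against B3LYP-D3(BJ)/def2-SVP, B3LYP-D3(BJ)/def2-TZVP//B3LYP-D3(BJ)/def2-SVP lowers the barrier, counted from the reactant at its lowest located minimum, by 4.2 kcal/mol, both in electronic energy in the gas phase. Next comes a change of functional on that same basis set. Set against B3LYP-D3(BJ)/def2-SVP, PBE0-D3(BJ)/def2-TZVP//B3LYP-D3(BJ)/def2-SVP raises the barrier, counted from the reactant at its lowest located minimum, by 3.2 kcal/mol, both in electronic energy in the gas phase. The last level has a functional and a basis set of its own. Set against B3LYP-D3(BJ)/def2-SVP, ωB97X-D/6-311+G(d,p)//B3LYP-D3(BJ)/def2-SVP lowers the barrier, counted from the reactant at its lowest located minimum, by 1.1 kcal/mol, both in electronic energy in the gas phase.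

What does that leave for the climb to the saddle point itself? The barrier in electronic energy above the reactant at its lowest located minimum in the gas phase, always with the saddle point and the minima on both sides as optimised at B3LYP-D3(BJ)/def2-SVP, comes to 27.2 kcal/mol at B3LYP-D3(BJ)/def2-SVP, 23.1 kcal/mol at B3LYP-D3(BJ)/def2-TZVP, 30.5 kcal/mol at PBE0-D3(BJ)/def2-TZVP and 26.1 kcal/mol at ωB97X-D/6-311+G(d,p).

Now the far side of the step, with carbon monoxide gone and the open-chain product on its own. The calculation arrives at a reaction energy of 17.9 kcal/mol in electronic energy between the separate, relaxed molecules of the two sides at B3LYP-D3(BJ)/def2-SVP in the gas phase. Beside it stands a reaction energy of 10.2 kcal/mol in electronic energy between the separate, relaxed molecules of the two sides at B3LYP-D3(BJ)/def2-TZVP//B3LYP-D3(BJ)/def2-SVP in the gas phase. The same two sides give a reaction energy of 19.8 kcal/mol in electronic energy between the separate, relaxed molecules of the two sides at PBE0-D3(BJ)/def2-TZVP//B3LYP-D3(BJ)/def2-SVP in the gas phase, and they give a reaction energy of 10.9 kcal/mol in electronic energy between the separate, relaxed molecules of the two sides at ωB97X-D/6-311+G(d,p)//B3LYP-D3(BJ)/def2-SVP in the gas phase.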